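Begin with what the two paths share. The Z-alkene path starts from the ring `C[C@H:1]1[CH:2]=[C:3](Cl)[CH2:9][S:7]1(=O)=O`, and the E-alkene path starts from the same ring drawn with the opposite configuration at C1, `C[C@@H:1]1[CH:2]=[C:3](Cl)[CH2:9][S:7]1(=O)=O`. These two drawings are mirror images, and either enantiomer can take either path. In each ring S7 carries two oxygens and is bonded to C1 and to C9, C1 bears the methyl group, C3 bears the chlorine, and C2 and C3 are joined by the double bond as drawn.

On each path C1-S7 breaks and C9-S7 breaks, and S7 leaves with its two oxygens as sulfur dioxide. C1-C2 rises to a double bond, C3-C9 rises to a double bond, and C2-C3 drops to a single bond. What is left to tell the paths apart? The list of bonds is the same on each, and the fork lies in the arrangement around C1-C2: the Z-alkene path is `C[C@H:1]1[CH:2]=[C:3](Cl)[CH2:9][S:7]1(=O)=O>>C/[CH:1]=[CH:2]\[C:3](Cl)=[CH2:9].O=[S:7]=O`, and the E-alkene path is `C[C@@H:1]1[CH:2]=[C:3](Cl)[CH2:9][S:7]1(=O)=O>>C/[CH:1]=[CH:2]/[C:3](Cl)=[CH2:9].O=[S:7]=O`.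

Several things have to be known before anything can be said about this fork. How long are C1-S7 and C9-S7 at each transition state? How high is each barrier? Does any difference in geometry go along with the barriers?

Take the Z-alkene path and ask for its geometry. The optimised structure has C1-S7 at 2.46 Å and C9-S7 at 2.25 Å at the Z-alkene transition state. How much of the change in C9-S7 does that distance stand for? For that question, by bond order is meant the Wiberg bond order in the IAO basis, at B3LYP-D3(BJ)/def2-SVP. C9-S7 stands at 49% of its change in bond order at the Z-alkene transition state.

The same two questions go to the E-alkene path. Its transition state has C1-S7 at 2.44 Å and C9-S7 at 2.16 Å at the E-alkene transition state. In bond order, C9-S7 stands at 43% of its change in bond order.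

Do the paths part at C1-S7? The two paths are about the same in the C1-S7 distance and the share of its change in bond order that C1-S7 has made, all at the transition state. Where on the path do the transition states stand? The transition state is central in both paths. That leaves C9-S7 to examine. C9-S7 at the E-alkene transition state, 2.16 Å, is shorter than that bond at the Z-alkene transition state, 2.25 Å. Distance is one measure; what does the share of the change in bond order show? The share of its change in bond order that C9-S7 has made at the Z-alkene transition state, 49%, is larger than that at the E-alkene transition state, 43%.

A geometry carries no height by itself. For the heights, one convention serves: barriers are counted from the reactant at its lowest located minimum; unless something else is named they are given in electronic energy, in the gas phase, at ωB97M-V/def2-TZVP//B3LYP-D3(BJ)/def2-SVP. How high, then, does the barrier of each path stand, and how wide is the gap? Going from the Z-alkene path to the E-alkene path lowers the barrier in electronic energy above the reactant at its lowest located minimum at ωB97M-V/def2-TZVP//B3LYP-D3(BJ)/def2-SVP in the gas phase by 5.5 kcal/mol, from 37.9 kcal/mol to 32.4 kcal/mol. For the fork between the two, the E-alkene path is favoured over the Z-alkene path, of the paths computed.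

A sceptic asks next how much of this hangs on the method. Does the method used for the geometries give the same ordering? The barrier in electronic energy above the reactant at its lowest located minimum at B3LYP-D3(BJ)/def2-SVP in the gas phase on the E-alkene path, 19.2 kcal/mol, is lower than that on the Z-alkene path, 23.1 kcal/mol. What of the end of each path, with the diene and sulfur dioxide apart? The reaction energy in electronic energy between the separate, relaxed molecules of the two sides at ωB97M-V/def2-TZVP//B3LYP-D3(BJ)/def2-SVP in the gas phase on the Z-alkene path, 19.8 kcal/mol, is higher than that on the E-alkene path, 14.9 kcal/mol.

And the C9-S7 distance at the transition state: does it go along with the barrier in this pair?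

In this pair the lower barrier in electronic energy above the reactant at its lowest located minimum at ωB97M-V/def2-TZVP//B3LYP-D3(BJ)/def2-SVP in the gas phase goes with the shorter C9-S7 distance at the transition state.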